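What exactly is "the barrier" of this step, and how high is it?

Start with the drawing: `CC(=O)O[C:2](=[CH2:3])[CH2:7][O:8][C:1](N(C)C)=[S:4]>>CC(=O)O[C:2]([CH2:3][S:4][C:1](N(C)C)=[O:8])=[CH2:7]`. C2 is the central carbon of a three-carbon unit and carries the oxygen of an acetate ester group. C3 is a bare methylene end, double-bonded to C2. C7 is a methylene joined to O8, and O8 leads on to C1. C1 carries a dimethylamino group and a double bond to S4.

As drawn, from left to right, this step is a concerted [3,3] rearrangement of an O-allylic thiono compound to the S-allylic thiolo compound.

S4-C3 forms and O8-C7 breaks in the same step. C1-O8 rises to a double bond, C7-C2 rises to a double bond, S4-C1 drops to a single bond and C2-C3 drops to a single bond. The reacting atoms form a ring of six atoms at the transition state, in a chair.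

What would one expect from these structures alone? The forecaster reasoned that a weak thiocarbonyl pi bond gives way to a strong carbonyl one, so the step should be markedly downhill. The forecaster argued that the soft sulfur should bond easily to C3. The forecaster judged that the neighbouring thiocarbamate should weaken O8-C7. The forecaster thought that the ester group on C2 should lower the barrier slightly.

To compare like with like, take this convention: barriers are counted from the reactant at its lowest located minimum; unless something else is named they are given in electronic energy, in the gas phase, at ωB97M-V/def2-TZVP//B3LYP-D3(BJ)/def2-SVP. The climb then comes out as a barrier of 36.3 kcal/mol in electronic energy above the reactant at its lowest located minimum at ωB97M-V/def2-TZVP//B3LYP-D3(BJ)/def2-SVP in the gas phase.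

The blind forecast of 26.0 kcal/mol for the barrier in electronic energy above the reactant at its lowest located minimum at ωB97M-V/def2-TZVP//B3LYP-D3(BJ)/def2-SVP in the gas phase lies 10.3 kcal/mol under the calculated value.

That is one number for one saddle point. The same saddle point carries other numbers, each correct for its own kind of energy, so let us take them in turn.

Zero-point energy comes next, with a barrier of 34.3 kcal/mol in electronic energy with zero-point energy above the reactant at its lowest located minimum at ωB97M-V/def2-TZVP//B3LYP-D3(BJ)/def2-SVP in the gas phase. For enthalpy the calculation has a barrier of 34.3 kcal/mol in enthalpy above the reactant at its lowest located minimum at ωB97M-V/def2-TZVP//B3LYP-D3(BJ)/def2-SVP in the gas phase. Free energy comes to a barrier of 33.9 kcal/mol in free energy (harmonic, 1 atm) above the reactant at its lowest located minimum at ωB97M-V/def2-TZVP//B3LYP-D3(BJ)/def2-SVP in the gas phase. Treating the low modes after Grimme gives a barrier of 34.3 kcal/mol in free energy (low modes after Grimme, 1 atm) above the reactant at its lowest located minimum at ωB97M-V/def2-TZVP//B3LYP-D3(BJ)/def2-SVP in the gas phase.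

One more choice remains. The standard state of a free energy of dissolved species is the fixed concentration at which each species is taken to stand. On that concentration scale, the harmonic treatment comes to a barrier of 33.9 kcal/mol in free energy (harmonic, 1 M) above the reactant at its lowest located minimum at ωB97M-V/def2-TZVP//B3LYP-D3(BJ)/def2-SVP in the gas phase. The low-mode treatment comes to a barrier of 34.3 kcal/mol in free energy (low modes after Grimme, 1 M) above the reactant at its lowest located minimum at ωB97M-V/def2-TZVP//B3LYP-D3(BJ)/def2-SVP in the gas phase.

Then there is the question of where the count begins. The count can start elsewhere too, which gives a barrier of 26.3 kcal/mol in electronic energy above the minimum at the reactant end of the path at ωB97M-V/def2-TZVP//B3LYP-D3(BJ)/def2-SVP in the gas phase.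

Now to where the step leads. The path closes with a -16.4 kcal/mol reaction energy in electronic energy between the minima at the two ends of the path at ωB97M-V/def2-TZVP//B3LYP-D3(BJ)/def2-SVP in the gas phase. The geometry method has a -15.6 kcal/mol reaction energy in electronic energy between the minima at the two ends of the path at B3LYP-D3(BJ)/def2-SVP in the gas phase. The separate molecules give a -13.4 kcal/mol reaction energy in electronic energy between the separate, relaxed molecules of the two sides at ωB97M-V/def2-TZVP//B3LYP-D3(BJ)/def2-SVP in the gas phase.

The blind forecast of -17.0 kcal/mol for the reaction energy in electronic energy between the separate, relaxed molecules of the two sides at ωB97M-V/def2-TZVP//B3LYP-D3(BJ)/def2-SVP in the gas phase lies 3.6 kcal/mol under the calculated value.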